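How much energy stands between this aryl radical and its ring? I write the step down: `c1ccn(c1)-c1ccc(cc1)OCCCOc1[c:6]c(c(Cl)cc1)OC[CH:7]=[CH2:1]>>c1c(Cl)c2OC[C@H:7]([CH2:1])[c:6]2c(c1)OCCCOc1ccc(cc1)-n1cccc1`. As drawn, the step is a closure of a five-membered ring by an aryl radical on an allyl group.

I read the structures. C6 is the ring carbon with the open valence. One neighbour carries the long ether chain, which runs through three methylene groups to a second benzene ring with a pyrrole ring bound through its nitrogen. The other neighbour carries the allyl ether oxygen, and the chlorine sits on the next ring carbon past that. In the allyl group, C7 is the inner alkene carbon and C1 the terminal one. One bond forms: C7-C6. No bond breaks. C1-C7 turns into a single bond, and in the product C1 is a methylene radical. The new ring takes in the ether oxygen and its methylene group.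

I have two questions about the transition state. How long is the forming bond there? How much has the alkene bond stretched? I take the forming bond now: the calculation gives a C7-C6 distance of 2.37 Å in the transition structure, against C7-C6 at 1.52 Å at the product end of the path. For the alkene bond I set three pictures side by side: C1-C7 at 1.32 Å at the reactant end of the path, C1-C7 at 1.34 Å in the transition structure, C1-C7 at 1.49 Å at the product end.

Now the height, and I fix the terms: barriers count from the reactant-side minimum, in gas-phase electronic energy. OrbMol v2 (a neural network potential) provided both geometries and energies. The step has a 2.0 kcal/mol barrier. For the product side I note a reaction energy of -36.8 kcal/mol, from one end of the path to the other. The path was traced from a single starting conformer. The potential approximates ωB97M-V/def2-TZVPD.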